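The ether `C/[CH:1]=[CH:4]\[CH2:7][O:6]/[CH:9]=[CH:3]/Oc1ccccc1` carries a methyl group on C1 and a phenoxy group on C3. C1 and C4 share a double bond, as do C9 and C3, and C7 is a methylene joined to C4 and O6. The methyl group and C7 lie on the same side of the double bond between C1 and C4, and the phenoxy group and O6 lie on opposite sides of the double bond between C9 and C3. The six atoms C1, C4, C7, O6, C9 and C3 make up an open chain, and each of its two ends bears one substituent.

The reaction as drawn is `C/[CH:1]=[CH:4]\[CH2:7][O:6]/[CH:9]=[CH:3]/Oc1ccccc1>>C[C@@H:1]([CH:4]=[CH2:7])[C@@H:3](Oc1ccccc1)[CH:9]=[O:6]`. C3-C1 forms and O6-C7 breaks. C9-O6 rises to a double bond and C7-C4 rises to a double bond, while C3-C9 drops to a single bond and C4-C1 drops to a single bond. Two paths start from this one ether and change the same bonds. They go by the names of their ring shapes, chair and boat, and the reacting atoms form a ring of six atoms at each transition state. The boat path ends in `[CH2:7]=[CH:4][C@H:1](C)[C@H:3]([CH:9]=[O:6])Oc1ccccc1` and the chair path in `[CH2:7]=[CH:4][C@H:1](C)[C@@H:3]([CH:9]=[O:6])Oc1ccccc1`, two products that differ in the configuration at C3.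

The forecaster reasoned that the methyl group on C1 would have to sit pseudoaxial in the chair and that this placing would carry a penalty. The forecaster thought that the phenoxy group on C3 would sit pseudoequatorial there and would be well accommodated. It mistakenly expected the boat to avoid axial placement of both substituents (the Z double bond keeps the methyl group pseudoaxial in the boat too), but it reasoned that the boat would suffer from eclipsing of its ring bonds and from the approach of the two ends of its ring. The forecaster assumed that the phenoxy group would help both ring shapes equally. The forecaster expected that the pseudoaxial methyl group would narrow the margin of the chair and that the chair path would still have the lower barrier.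

Energies are given in electronic energy at ωB97M-V/def2-TZVP//B3LYP-D3(BJ)/def2-SVP in the gas phase and a barrier is counted from the reactant at its lowest located minimum, unless something else is named. The blind forecast that the chair path would have the lower barrier holds: the barrier in electronic energy above the reactant at its lowest located minimum at ωB97M-V/def2-TZVP//B3LYP-D3(BJ)/def2-SVP in the gas phase on the boat path, 36.8 kcal/mol, is higher than that on the chair path, 29.4 kcal/mol. As for the size of the gap, the blind forecast of 3.0 kcal/mol for the gap by which the chair path would lie below the other, both barriers taken in electronic energy above the reactant at its lowest located minimum at ωB97M-V/def2-TZVP//B3LYP-D3(BJ)/def2-SVP in the gas phase, came out 4.4 kcal/mol too small.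

In the calculation, the barrier in electronic energy above the reactant at its lowest located minimum at ωB97M-V/def2-TZVP//B3LYP-D3(BJ)/def2-SVP in the gas phase of the boat path lies 7.4 kcal/mol above that of the chair path. The chair path is favoured over the boat path, of the paths computed. For the two products, the reaction energy in electronic energy between the reactant and the product, each at its lowest located minimum at ωB97M-V/def2-TZVP//B3LYP-D3(BJ)/def2-SVP in the gas phase on the boat path, -19.4 kcal/mol, is higher than that on the chair path, -20.5 kcal/mol.

What sets the two transition states apart? Charges are IAO charges and bond orders are Wiberg bond orders in the IAO basis, at B3LYP-D3(BJ)/def2-SVP. Along the path, the transition state is central in both paths. How evenly do the bonds change at each saddle point? The synchronicity at the boat transition state, 0.50, is smaller than that at the chair transition state, 0.62. The next question concerns the two bonds drawn as forming and breaking. At the chair transition state, O6-C7 is further along than C3-C1, and at the boat transition state, C3-C1 is less advanced than O6-C7. The two paths are about the same in the mean share of their change in bond order that the two forming and breaking bonds have made, the charge on C3, the charge on O6 and the charge on C1, all at the transition state. One atom outside that comparison is the methylene carbon, where the calculation shows C7 with a charge of -0.15 e at the chair transition state beside C7 with a charge of -0.17 e at the boat transition state. For comparison, the barrier in electronic energy above the reactant at its lowest located minimum at B3LYP-D3(BJ)/def2-SVP in the gas phase on the chair path, 22.3 kcal/mol, is lower than that on the boat path, 27.9 kcal/mol.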